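The question is how high the barrier of this step stands and what that number means once the kind of energy changes. In `O=C1CC[N+:8](=[CH2:2])[N-:4]1`, C2 is a methylene end bonded to N8, which carries the formal positive charge, and N4 carries the formal negative charge next to the ring carbonyl group. In `CCO[C:6]#[CH:1]`, C6 bears the ethoxy group and C1 bears a hydrogen at the end of the triple bond. Drawn whole, the step is `O=C1CC[N+:8](=[CH2:2])[N-:4]1.CCO[C:6]#[CH:1]>>CCO[C:6]1=[CH:1][N:4]2C(=O)CC[N:8]2[CH2:2]1`. C2-C6 and N4-C1 are the new bonds, C2-N8 drops to a single bond, and C6-C1 is drawn triple on the left and double on the right. As drawn, from left to right, this step is a 1,3-dipolar cycloaddition of an azomethine imine to an alkyne.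

The forecaster reasoned that the ethoxy group would push electron density onto C1 and leave C6 comparatively electron-poor. It reasoned that joining C2 to C6 and N4 to C1 would be the less well-matched pairing. A later and less stabilized transition state was expected from that pairing. The forecaster thought that N4 would be a tempered nucleophile with its charge spread onto the carbonyl and that this would add to the barrier. For the reaction energy the forecaster reasoned that two pi bonds would be traded for two new sigma bonds. It expected the dipole to lose its charge separation and the new double bond to add stabilization.

The level is ωB97M-V/def2-TZVP//B3LYP-D3(BJ)/def2-SVP in the gas phase, the energies are given in electronic energy and a barrier is counted from the separated molecules, unless something else is named. The calculation gives a 10.1 kcal/mol barrier at ωB97M-V/def2-TZVP//B3LYP-D3(BJ)/def2-SVP in the gas phase, in electronic energy, above the separated molecules. On the height of the climb, the blind forecast of 19.0 kcal/mol for the barrier in electronic energy above the separated molecules at ωB97M-V/def2-TZVP//B3LYP-D3(BJ)/def2-SVP in the gas phase was 8.9 kcal/mol too high.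

The same saddle point can now be quoted in other kinds of energy. Zero-point energy brings an 11.1 kcal/mol barrier at ωB97M-V/def2-TZVP//B3LYP-D3(BJ)/def2-SVP in the gas phase, in electronic energy with zero-point energy, above the separated molecules. Enthalpy gives a 10.6 kcal/mol barrier at ωB97M-V/def2-TZVP//B3LYP-D3(BJ)/def2-SVP in the gas phase, in enthalpy, above the separated molecules. Free energy in the harmonic treatment comes to a 23.9 kcal/mol barrier at ωB97M-V/def2-TZVP//B3LYP-D3(BJ)/def2-SVP in the gas phase, in free energy (harmonic, 1 atm), above the separated molecules. The treatment of low modes after Grimme places each vibration's entropy between that of a harmonic oscillator and that of a free rotor, the softer the vibration the closer to the rotor, while zero-point energy and enthalpy stay harmonic. With that treatment the calculation arrives at a 24.4 kcal/mol barrier at ωB97M-V/def2-TZVP//B3LYP-D3(BJ)/def2-SVP in the gas phase, in free energy (low modes after Grimme, 1 atm), above the separated molecules. The standard state is the remaining choice. Harmonic vibrations at that standard state give a 22.0 kcal/mol barrier at ωB97M-V/def2-TZVP//B3LYP-D3(BJ)/def2-SVP in the gas phase, in free energy (harmonic, 1 M), above the separated molecules. Low modes after Grimme at that standard state give a 22.5 kcal/mol barrier at ωB97M-V/def2-TZVP//B3LYP-D3(BJ)/def2-SVP in the gas phase, in free energy (low modes after Grimme, 1 M), above the separated molecules.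

The step leads to the product. The path ends with a reaction energy of -58.9 kcal/mol at ωB97M-V/def2-TZVP//B3LYP-D3(BJ)/def2-SVP in the gas phase, in electronic energy, between the minima at the two ends of the path. The geometry's own method gives a reaction energy of -59.4 kcal/mol at B3LYP-D3(BJ)/def2-SVP in the gas phase, in electronic energy, between the minima at the two ends of the path. The separated molecules give a reaction energy of -66.1 kcal/mol at ωB97M-V/def2-TZVP//B3LYP-D3(BJ)/def2-SVP in the gas phase, in electronic energy, between the separate, relaxed molecules of the two sides. The blind forecast of -52.0 kcal/mol for the reaction energy in electronic energy between the separate, relaxed molecules of the two sides at ωB97M-V/def2-TZVP//B3LYP-D3(BJ)/def2-SVP in the gas phase was 14.1 kcal/mol too high.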